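The ring to inspect is the one the reacting atoms form at the saddle point of `C/[CH:3]=[S+:1]/[O-:8].CC[C:5]#[C:7]C(=O)OC>>CC[C:5]1=[C:7](C(=O)OC)[O:8][S:1][C@H:3]1C`: five atoms, C3, S1, O8, C7 and C5. The step drawn here, read from left to right, is a 1,3-dipolar cycloaddition of a sulfine (a thiocarbonyl oxide) to an alkyne.

What can be read off before any calculation? In the left-hand molecule, C3 carries a methyl group and a hydrogen and is doubly bonded to S1; S1 bears the formal positive charge and O8 the formal negative one. In the alkyne, C5 carries an ethyl group, C7 carries the ester group, and a triple bond joins them. Two bonds form, C3-C5 and O8-C7. C3-S1 drops to a single bond, and C5-C7 drops to a double bond. The structures say which atoms must meet; they say nothing of the cost.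

So what has to be known is the height of the saddle point, and a sceptic asks at once: according to which level? The saddle point and the minima on both sides were optimised at B3LYP-D3(BJ)/def2-SVP. The two other levels, B3LYP/6-31G(d) and M06-2X/6-31G(d), are single points on those geometries. What barrier does the level of the optimisation give? What does each single point give? By how much, and in which direction, does each differ from the first figure?

To fix the terms, what follows is electronic energy at B3LYP-D3(BJ)/def2-SVP in the gas phase wherever nothing else is named, with each barrier counted from the separated molecules. The starting figure is an 11.1 kcal/mol barrier in electronic energy above the separated molecules at B3LYP-D3(BJ)/def2-SVP in the gas phase. The first single point brings a 19.7 kcal/mol barrier in electronic energy above the separated molecules at B3LYP/6-31G(d)//B3LYP-D3(BJ)/def2-SVP in the gas phase. The second single point brings a 14.9 kcal/mol barrier in electronic energy above the separated molecules at M06-2X/6-31G(d)//B3LYP-D3(BJ)/def2-SVP in the gas phase.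

What of the two ends of the step, the separated molecules and the product? The calculation has a reaction energy in electronic energy between the separate, relaxed molecules of the two sides at B3LYP-D3(BJ)/def2-SVP in the gas phase that comes to -64.0 kcal/mol. The first single point brings a reaction energy in electronic energy between the separate, relaxed molecules of the two sides at B3LYP/6-31G(d)//B3LYP-D3(BJ)/def2-SVP in the gas phase that comes to -53.2 kcal/mol. The second brings a reaction energy in electronic energy between the separate, relaxed molecules of the two sides at M06-2X/6-31G(d)//B3LYP-D3(BJ)/def2-SVP in the gas phase that comes to -68.7 kcal/mol.

Back to the barrier, and to the size and direction of each difference, taken in the same order. For the first single point, set against B3LYP-D3(BJ)/def2-SVP, B3LYP/6-31G(d)//B3LYP-D3(BJ)/def2-SVP raises the barrier, counted from the separated molecules, by 8.6 kcal/mol, both in electronic energy in the gas phase. For the second, set against B3LYP-D3(BJ)/def2-SVP, M06-2X/6-31G(d)//B3LYP-D3(BJ)/def2-SVP raises the barrier, counted from the separated molecules, by 3.8 kcal/mol, both in electronic energy in the gas phase. Outside that comparison, ωB97M-V/def2-TZVP, which benchmarks usually find more accurate, gives this step a barrier of 21.3 kcal/mol and a reaction energy of -51.5 kcal/mol on the same geometries.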